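What sits on and next to the reacting atoms in `F[Si:7](F)(F)[CH2:2]/[CH:8]=[CH:5]/c1ccco1>>F[Si:7](F)(F)[C@@H:5](c1ccco1)[CH:8]=[CH2:2]`? In the reactant `F[Si:7](F)(F)[CH2:2]/[CH:8]=[CH:5]/c1ccco1`, C2 is a methylene carbon with two hydrogens, and it carries the silicon atom Si7. Three fluorines complete the four neighbours of Si7. C2 is joined to C8, a carbon with one hydrogen, and C8 is doubly bonded to C5, which also has one hydrogen. C5 carries the furan ring, attached through the ring carbon next to the ring oxygen. That ring has five atoms, four carbons and one oxygen.

The step drawn here, read from left to right, is a 1,3-silyl shift of an allylsilane.

Where does the silicon stand at the other end? In the product `[CH2:2]=[CH:8][C@H:5](c1ccco1)[Si:7](F)(F)F`, the trifluorosilyl group sits on C5, the carbon that carries the furan ring. C2 now has silicon nowhere on it and is the methylene end of a vinyl group.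

Which bonds change between the two structures? Si7-C5 forms and Si7-C2 breaks. C2-C8 rises to a double bond, and C8-C5 drops to a single bond. The three carbons C2, C8 and C5 stay linked in one chain throughout, and the silicon passes from one end of that chain to the other.

What stays as it was? The three silicon-fluorine bonds are drawn alike on both sides, and so is the furan ring. Each carbon of the chain keeps its hydrogens: two on C2, one on C8, one on C5.

What is new at C5? In the reactant, C5 is a doubly bonded carbon with three neighbours. In the product, it has four different neighbours: a hydrogen, Si7, C8 and the ring carbon of the furan. The product is drawn as one configuration at this stereocentre.

At B3LYP-D3(BJ)/def2-SVP in the gas phase: electronic energies, counted from the minimum at the reactant end of the path; a bond's progress is the share made of its change in Wiberg bond order between the path's two ends. 47.4 kcal/mol is the barrier, +8.5 kcal/mol the reaction energy. The saddle point has Si7-C5 at 2.19 Å (bond order 0.32) and Si7-C2 at 2.24 Å (bond order 0.29).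

53%: so far, on the mean, the two forming and breaking bonds have come at the saddle point; over 151 steps of the class, computed alike, the median is 51%, and the middle eight tenths run from 49% to 53%: this step lies at the upper edge of that span, within a point of its end. Up to a reaction energy of +4.1 kcal/mol, their median, these steps make up the less uphill half, with saddle points at a median of 51%; the other half at 52%: within a point of each other: in this class the two halves do not part; this step is of the more uphill half. The 159 classes computed alike, cut in three by their median reaction energies: in the most downhill third (-108.0 kcal/mol to -34.6 kcal/mol) the classes' saddle points lie at a median of 26%, in the middle third at 39%, in the third at the uphill end (-9.5 kcal/mol to +38.3 kcal/mol) at 51%; this step's class, at +4.1 kcal/mol, is of the last third; for related steps textbooks know this direction, the more downhill the earlier the saddle point, as the Hammond postulate.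

Over the steps of this step's class the bond in Si7-C5's place is the further along at the saddle point in 0 of every 100, the one in Si7-C2's place in 98; in 2 the two are level or no call can be made; in this step Si7-C2 is the further along. A next step of this step's class has 2 points to allow for around the class's median: eight of ten or more of its steps keep within that.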